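`O=c1o[cH:1][c:5](C(F)(F)F)[cH:9][cH:4]1.C1CC1[C:2]#[CH:6]>>O=C1O[C@@H:1]2[C:5](C(F)(F)F)=[CH:9][C@H:4]1[CH:6]=[C:2]2C1CC1`

`C[c:5]1[cH:9][cH:4]c(=O)o[cH:1]1.C1CC1[C:2]#[CH:6]>>C[C:5]1=[CH:9][C@@H:4]2C(=O)O[C@H:1]1[C:2](C1CC1)=[CH:6]2`

Read from left to right, both reactions drawn here are of one class: each is a Diels-Alder reaction of a 2-pyrone with an alkyne.

One group separates the two drawings: the trifluoromethyl member carries a trifluoromethyl group on C5 of the pyrone, and the methyl member carries a methyl group on that same atom. Everything else is shared. The pyrone is a six-membered ring with one oxygen and a carbonyl carbon beside it. From that oxygen round to the carbonyl carbon run C1, C5, C9 and C4, and C1, C9 and C4 each bear one hydrogen. The partner in both members is the same terminal alkyne: C6 bears a hydrogen and C2 bears a cyclopropyl ring.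

Two bonds form, C4-C6 and C1-C2, and no bond is drawn as breaking. In the drawn product, C9-C5 rises to a double bond, C4-C9 and C5-C1 drop to single bonds, and C6-C2, a triple bond in the alkyne, is a double bond. C5 takes part in neither new bond. It is bonded directly to C1, so the changed group sits on an atom next to one that gains a bond.

Each product is a bridged bicyclic lactone. C1 and C4 are its bridgeheads, joined by three two-atom bridges: the ring oxygen with the carbonyl carbon, C5 with C9, and C2 with C6.

The zero of both barriers is the separated molecules; the geometries come from B3LYP-D3(BJ)/def2-SVP for both levels; at 1.0 kcal/mol or less a gap counts as too close to call; every barrier below is an electronic energy in the gas phase.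

At B3LYP-D3(BJ)/def2-SVP the calculation gives 17.6 kcal/mol for the trifluoromethyl member and 19.7 kcal/mol for the methyl member: the two lie 2.1 kcal/mol apart, and the trifluoromethyl member has the lower barrier.

The trifluoromethyl member's barrier stands at 21.6 kcal/mol and the methyl member's at 22.8 kcal/mol at B3LYP-D3(BJ)/def2-TZVP; between the two lies a gap of 1.2 kcal/mol, the trifluoromethyl member being the lower.

The change from B3LYP-D3(BJ)/def2-SVP to B3LYP-D3(BJ)/def2-TZVP moves the trifluoromethyl member's barrier by +4.0 kcal/mol and the methyl member's by +3.1 kcal/mol; the gap, the methyl member's barrier less the trifluoromethyl member's, goes from +2.1 kcal/mol to +1.2 kcal/mol: a move of 0.9 kcal/mol.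

Among 533 counted pairs that 315 reactions of the class form, the median size of a barrier's move is 3.7 kcal/mol, that of a gap's move 0.5 kcal/mol; 1.0 kcal/mol or less holds for eight of ten gaps; among the 344 pairs with a called gap at B3LYP-D3(BJ)/def2-SVP the order is the same at B3LYP-D3(BJ)/def2-TZVP for 296, the other way round for none and too close to call for 48; the count holds this pair too.

As for a further pair of this class, carry the gap over from B3LYP-D3(BJ)/def2-SVP to B3LYP-D3(BJ)/def2-TZVP unchanged and allow 1.0 kcal/mol, which covers eight cases of ten; the barriers themselves move at least twice as far: 3.7 kcal/mol in the median against 0.5 kcal/mol; these numbers leave aside how near either level comes to the truth.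

Here the gap moves by 0.9 kcal/mol and so lies within the 1.0 kcal/mol that eight of ten keep; the order of the two holds, with the trifluoromethyl member the lower at B3LYP-D3(BJ)/def2-SVP as at B3LYP-D3(BJ)/def2-TZVP.

How often such an estimate holds was counted on some computed cases of the class; for further cases it may hold less often.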